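At the reactant end of the path I have one molecule in hand, `O=[C:9]1[C@H:1]2[CH:4]=[C:6](C(F)(F)F)[C@@H:8]([O:10]1)[C:3](C(F)F)=[CH:2]2`. The drawing shows a bridged bicycle with two bridgehead carbons, C1 and C8, each carrying one hydrogen. C1 is bonded to C2, C4 and C9; C8 is bonded to C3, C6 and O10. Three bridges run between these two carbons: C4 and C6 joined by a double bond, C2 and C3 joined by a double bond, and the ester bridge made of C9 and O10, with the carbonyl oxygen on C9. Any two bridges together with the bridgeheads make a six-membered ring. C6 bears the trifluoromethyl group and C3 the difluoromethyl group.

The reaction as drawn is `O=[C:9]1[C@H:1]2[CH:4]=[C:6](C(F)(F)F)[C@@H:8]([O:10]1)[C:3](C(F)F)=[CH:2]2>>O=[C:9]=[O:10].FC(F)[c:3]1[cH:8][c:6](C(F)(F)F)[cH:4][cH:1][cH:2]1`. As drawn, from left to right, this step is a retro-Diels-Alder loss of carbon dioxide from the bicyclic adduct of a 2-pyrone and an alkyne.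

Two bonds break, C1-C9 and C8-O10, and none forms as drawn. Those two bonds are all that hold the ester bridge to the carbon ring. Carbon dioxide takes away C9, O10 and the carbonyl oxygen, and O10-C9 rises to a double bond. What remains is a benzene ring with the difluoromethyl group on C3 and the trifluoromethyl group on C6, and C8 between those two carbons with its hydrogen.

Energies are given in electronic energy at B3LYP-D3(BJ)/def2-SVP in the gas phase, unless something else is named, and a barrier is counted from the minimum at the reactant end of the path. Here by bond order is meant the Wiberg bond order in the IAO basis.

How long are C1-C9 and C8-O10 in the calculation, and what bond order does each carry? At 1% of the stretch of the path in which the bonds change the electronic energy at B3LYP-D3(BJ)/def2-SVP in the gas phase is 4.1 kcal/mol above the minimum at the reactant end of the path, with C1-C9 at 1.58 Å (bond order 0.86), C8-O10 at 1.56 Å (0.83).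

Where on the path does the transition state lie? The transition state lies at 35% of the stretch of the path in which the bonds change. Judged by how far the bond changes have come at the transition state, 40% on average (under 40% early, over 60% late), the transition state is central; the per cent of the stretch says where it lies on the way, which is another measure. Along the path the bonds change in one stage.

How high is the climb to that point? The calculation puts it at a barrier of 15.5 kcal/mol in electronic energy above the minimum at the reactant end of the path at B3LYP-D3(BJ)/def2-SVP in the gas phase. Beside that stands a barrier of 20.1 kcal/mol in electronic energy above the minimum at the reactant end of the path at ωB97M-V/def2-TZVP//B3LYP-D3(BJ)/def2-SVP in the gas phase.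

And where do C1-C9 and C8-O10 stand on the other side of the top? At 76% of the stretch of the path in which the bonds change the electronic energy at B3LYP-D3(BJ)/def2-SVP in the gas phase is 6.9 kcal/mol below the minimum at the reactant end of the path, with C1-C9 at 2.17 Å (bond order 0.18), C8-O10 at 2.19 Å (0.08). The point at 76% of that stretch is not the path's end: its energy stands 46.7 kcal/mol above the minimum at the product end of the path. The whole step comes out with a -53.6 kcal/mol reaction energy in electronic energy between the minima at the two ends of the path at B3LYP-D3(BJ)/def2-SVP in the gas phase.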